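What happens to the atoms in this step, and how high is its barrier?

Let us start from the drawing: `COc1ccc([CH:2]=[N+:5]=[N-:7])cc1.C[C:8]#[C:6]Br>>COc1ccc([C@@H:2]2[N:5]=[N:7][C:6](Br)=[C:8]2C)cc1`. The step drawn here, read from left to right, is a 1,3-dipolar cycloaddition of a diazo compound to an alkyne.

Begin with what sits on and next to the reacting atoms. In the diazo compound, C2 carries one hydrogen and a benzene ring, and that ring has a methoxy group para to C2. C2 is doubly bonded to N5, and N5 is doubly bonded to the terminal N7. N5 is drawn with a positive formal charge and N7 with a negative one. In the alkyne, a triple bond joins C8 and C6. C8 carries a methyl group and C6 carries a bromine atom, so neither alkyne carbon bears a hydrogen.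

Now take the bonds one at a time. Two bonds form. The new bond C2-C8 joins the diazo carbon to the alkyne carbon with the methyl group. The new bond N7-C6 joins the terminal nitrogen to the alkyne carbon with the bromine. C2-N5 drops to a single bond. C8-C6 drops to a double bond. N5 and N7 are drawn with a double bond on both sides of the arrow, and the product carries no formal charges. Nothing leaves: every atom of both reactants stands in the product.

What is new in the product is a five-membered ring of C2, N5, N7, C6 and C8. C2 now bears its hydrogen, the benzene ring, N5 and C8, and it is drawn as a stereocentre. The bromine on C6 stands next to N7, and the methyl group on C8 stands next to C2.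

Geometries from B3LYP-D3(BJ)/def2-SVP; on them electronic energies in the gas phase, barriers from the separated molecules. Between B3LYP-D3(BJ)/def2-SVP and B3LYP-D3(BJ)/def2-TZVP this step's barrier moves by +1.7 kcal/mol: from 13.1 kcal/mol to 14.8 kcal/mol. Its class, 226 steps computed alike, has a median of +2.8 kcal/mol for that change, with eight of ten from +1.8 kcal/mol to +4.6 kcal/mol: this step lies under the lower end of that span. The barrier at B3LYP-D3(BJ)/def2-SVP with the class's median added came within 1.8 kcal/mol of the barrier at B3LYP-D3(BJ)/def2-TZVP in eight of ten or more of these steps: allow for as much on a next step of the class. On this step itself 13.1 kcal/mol with the median added gives 15.9 kcal/mol, 1.1 kcal/mol from the 14.8 kcal/mol at B3LYP-D3(BJ)/def2-TZVP: within that allowance.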